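The forecaster could see the two drawn molecules, the product, and the list of bonds that change. It could see no energy, no distance and no bond order from any calculation. What the drawings show is this: partner A is `[N-:2]=[N+:5]=[O:6]`, which bears N2, N5 and O6, and partner B is `O=C1[CH:4]=[CH:8]C(=O)N1C1CC1`, which bears C4 and C8. The whole change is `[N-:2]=[N+:5]=[O:6].O=C1N(C2CC2)C(=O)[CH:8]=[CH:4]1>>O=C1N(C2CC2)C(=O)[C@H:8]2[N:2]=[N:5][O:6][C@@H:4]12`. Partner A is a chain of three atoms. Partner B is a five-membered imide ring with a cyclopropyl group on its nitrogen and a carbon-carbon double bond between its two carbonyl groups. In the product O6-C4 forms and N2-C8 forms, so a new ring of five atoms is fused onto the imide. C4-C8 and N5-O6 each drop to a single bond in the drawing.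

The forecaster reasoned that partner A would be a feeble reagent for this kind of ring closure. It thought that the frontier orbitals of the two molecules should lie apart, and that the product would offer no special stabilisation to pull the reaction along. The forecaster argued that the two carbonyl groups should make the alkene carbons receptive to the terminal nitrogen, but it expected this help to be limited by the poor donating ability of partner A. The cyclopropyl group was thought to be a spectator. From all this the forecaster expected a high barrier for an addition of this type.

On geometry, the forecaster mistook the terminal nitrogen for the end with more negative charge, which in partner A is the oxygen despite the drawn formal charge, and reasoned that this nitrogen should make the stronger bond. It therefore expected the nitrogen end to be closer to its carbon at the transition state than the oxygen end. The forecaster judged that a high barrier joined to an energy-releasing ring closure should put the transition state about midway along the path.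

Now to the calculation, starting with geometry. At the saddle point the reacting atoms form a ring of five, and the calculation gives 2.03 Å for O6-C4 and 1.98 Å for N2-C8 at the transition state. At the far end the calculation finds O6-C4 at 1.43 Å at the product end of the path and N2-C8 at 1.48 Å. As for the course of events, along the path the bonds change in one stage.

A word on definitions is needed for what comes next: the charges are IAO charges and the bond orders are of Wiberg's kind, in the IAO basis, at B3LYP-D3(BJ)/def2-SVP. By that measure, the bond order of O6-C4 at the transition state, 0.36, is smaller than that of N2-C8, 0.45. For the pair as a whole, on average the two forming bonds stand at 43% of their change in bond order at the transition state. The calculation also gives a synchronicity of 0.91 at the transition state. The alkene shows up as C4-C8 with a bond order of 1.41 at the transition state.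

The orbitals were part of the forecaster's argument. According to the calculation, the gap from the HOMO of partner A to the LUMO of partner B at B3LYP-D3(BJ)/def2-SVP, 6.5 eV, and the gap from the HOMO of partner B to the LUMO of partner A at B3LYP-D3(BJ)/def2-SVP, 6.6 eV, are about the same. On the flow of charge, partner A has taken up 0.09 e of charge at the transition state.

For the energies a convention has to be fixed: barriers are counted from the complex of the two partners; unless something else is named they are given in electronic energy, in the gas phase, at ωB97M-V/def2-TZVP//B3LYP-D3(BJ)/def2-SVP. The calculation gives a 31.7 kcal/mol barrier in electronic energy above the complex of the two partners at ωB97M-V/def2-TZVP//B3LYP-D3(BJ)/def2-SVP in the gas phase. How does this depend on the functional? The calculation says that on this one geometry the barrier in electronic energy above the complex of the two partners in the gas phase comes to 28.2 kcal/mol at B3LYP-D3(BJ)/def2-SVP, 34.2 kcal/mol at M06-2X/def2-TZVP, 27.5 kcal/mol at PBE0-D3(BJ)/def2-SVP, 32.0 kcal/mol at ωB97X-D/6-311+G(d,p) and 31.7 kcal/mol at ωB97M-V/def2-TZVP. The ring closure itself comes with a reaction energy of -5.4 kcal/mol in electronic energy between the minima at the two ends of the path at ωB97M-V/def2-TZVP//B3LYP-D3(BJ)/def2-SVP in the gas phase.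

What does it cost to bend each molecule into its shape at the saddle point? By the calculation, the electronic distortion energy of partner B at B3LYP-D3(BJ)/def2-SVP in the gas phase, 9.2 kcal/mol, is smaller than that of partner A, 34.6 kcal/mol. Against that cost the calculation sets an electronic interaction energy of -19.4 kcal/mol between the two distorted partners at the transition state at B3LYP-D3(BJ)/def2-SVP in the gas phase.

That leaves the guesses, one at a time. On the height of the climb, the blind forecast of 28.0 kcal/mol for the barrier in electronic energy above the complex of the two partners at ωB97M-V/def2-TZVP//B3LYP-D3(BJ)/def2-SVP in the gas phase came out 3.7 kcal/mol too low. On the oxygen end, the blind forecast of 2.20 Å for O6-C4 at the transition state came out 0.17 Å too long. On the nitrogen end, the forecast of 2.05 Å for N2-C8 came out 0.07 Å too long, which counts as a hit. On the place of the saddle point along the path, the blind forecast that the transition state would be central holds: this is a central transition state.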